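How far could someone get with this step from the structures alone, before any calculation?

Let us begin with what the forecaster had in front of it and what it lacked. It could see the two structures, the bonds that change, the level, the medium and the question asked. It could see no number of the calculation: no energy, no length, no bond order. The step it saw is this one: `C[B:6](C)[C@H:9]1[CH:2]=[CH:8][C:4](c2ccc(C#N)cc2)=[CH:3]1>>C[B:6](C)[C@@H:2]1[CH:9]=[CH:3][C:4](c2ccc(C#N)cc2)=[CH:8]1`. The step drawn here, read from left to right, is a [1,5]-sigmatropic shift of a boryl group around a cyclopentadiene ring. The two sides of this step are mirror images of one molecule, which a drawing without stereo marks does not show: the step is degenerate.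

Read the drawing slowly with me. On the left, boron B6 carries two methyl groups and is bonded to C9, the ring carbon that has no double bond. The ring of the drawing has five atoms. It runs C9, C2, C8, C4, C3 and back to C9. C2 and C8 share a double bond, and so do C4 and C3. The cyanophenyl group hangs on C4. On the right, B6 is bonded to C2, and C2 is now the ring carbon with no double bond. B6-C2 forms and B6-C9 breaks. C9-C3 rises to a double bond and C8-C4 rises to a double bond, while C2-C8 and C4-C3 each drop to a single bond. One ring atom lies between C4 and the boron-bearing carbon on both sides: C3 on the left, C8 on the right.

The forecaster reasoned that the empty orbital on boron would let it bridge C9 and C2 in a three-centre arrangement. It thought that the bridge should borrow electron density from the diene as the old bond slid across. It judged that such a bridged path should be a soft one. The forecaster reasoned that the two ends would have the same constitution and essentially the same energy. It expected a symmetric transition state with boron above the midpoint of the C9 to C2 edge. It expected the two partial bonds to have equal lengths and to be stretched beyond a normal single bond. The forecaster judged that the cyanophenyl group on C4 would leave that symmetry intact. The forecaster concluded with one figure for the barrier, one length for both partial bonds, and a central transition state.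

Now we take these one at a time, and energy comes with a convention: what follows is electronic energy at ωB97M-V/def2-TZVP on geometries from B3LYP-D3(BJ)/def2-SVP in the gas phase wherever nothing else is named, with each barrier counted from the minimum at the reactant end of the path. The calculation gives a 0.0 kcal/mol reaction energy in electronic energy between the minima at the two ends of the path at ωB97M-V/def2-TZVP//B3LYP-D3(BJ)/def2-SVP in the gas phase. How high is the saddle point between those two ends? With the saddle point and the minima on both sides kept as optimised at B3LYP-D3(BJ)/def2-SVP, the barrier in electronic energy above the minimum at the reactant end of the path in the gas phase comes to 4.2 kcal/mol at B3LYP-D3(BJ)/def2-SVP, 2.7 kcal/mol at M06-2X/def2-TZVP, 4.5 kcal/mol at ωB97X-D/6-311+G(d,p), 4.3 kcal/mol at ωB97X-D/def2-TZVP and 3.7 kcal/mol at ωB97M-V/def2-TZVP. The blind forecast of 15.0 kcal/mol for the barrier in electronic energy above the minimum at the reactant end of the path at ωB97M-V/def2-TZVP//B3LYP-D3(BJ)/def2-SVP in the gas phase came out 11.3 kcal/mol too high.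

Let us turn to the two boron-carbon bonds. The breaking bond starts with a B6-C9 distance of 1.62 Å at the reactant end of the path and stands at the saddle point with a B6-C9 distance of 1.80 Å at the transition state. The forecast of 2.02 Å for B6-C9 came out 0.22 Å too long. The forming bond ends the path with a B6-C2 distance of 1.62 Å at the product end of the path, and the saddle point itself has a B6-C2 distance of 1.80 Å at the transition state. The forecast of 2.02 Å for B6-C2 came out 0.22 Å too long. B6-C2 at the transition state, 1.80 Å, and B6-C9, 1.80 Å, are about the same.

Bond orders and charges come next: by bond order is meant the Wiberg bond order in the IAO basis, by charge the IAO charge, at B3LYP-D3(BJ)/def2-SVP. The two boron-carbon contacts at the saddle point carry a B6-C2 bond order of 0.51 at the transition state and a B6-C9 bond order of 0.52. Next to C9 and C2 stand a C9-C3 bond order of 1.30 and a C2-C8 bond order of 1.31. Around C4 the same structure has a C8-C4 bond order of 1.38 and a C4-C3 bond order of 1.39.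

Read the charges atom by atom. Boron appears as B6 with a charge of 0.35 e at the reactant end of the path, and the saddle point has B6 with a charge of 0.29 e at the transition state. The old partner of boron appears as C9 with a charge of -0.23 e at the reactant end of the path, paired with C9 with a charge of -0.19 e at the transition state. Its new partner appears as C2 with a charge of -0.14 e at the reactant end of the path, paired with C2 with a charge of -0.19 e at the transition state.

That leaves the look of the saddle point: how far have the two bonds come on their way? B6-C2 has made 53% of its change in bond order, and B6-C9 has made 46% of its change in bond order. On average the two forming and breaking bonds stand at 50% of their change in bond order. The blind forecast that the transition state would be central holds: the transition state is central.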